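The question is how high the barrier of the step `C[N:8]([SiH3:9])[C:4](C1OCCO1)=[O:3]>>C/[N:8]=[C:4](\C1OCCO1)[O:3][SiH3:9]` lies and what its transition state looks like.

On seeing the structures, the forecaster pictured silicon bridging N8 and O3 at the transition state, with a roughly trigonal bipyramidal shape at silicon. The forecaster expected the atoms N8, C4 and O3 to stay linked throughout, so that the motion would be mostly silicon swinging over from nitrogen to oxygen.

The step drawn here, read from left to right, is a 1,3-shift of a silyl group from nitrogen to oxygen.

The drawn structures show what has to change. N8 carries a methyl group, the silyl group and the carbonyl carbon C4. C4 is double-bonded to O3 and also bears a dioxolane ring with its two oxygen atoms. From left to right the Si9-N8 bond breaks and the Si9-O3 bond forms, while N8-C4 rises to a double bond and C4-O3 drops to a single bond.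

The forecaster reasoned that silicon should expand its coordination readily and that a simple silyl group with only hydrogens on it should ease the passage to oxygen. It also expected a price, since the bridged geometry should pinch the nitrogen-silicon-oxygen angle and the conjugation of the amide should be partly disrupted. The forecaster thought that the methyl group on N8 would act as a mild electron donor and that the dioxolane ring on C4 would withdraw electrons through its two oxygens. It concluded that these two effects should roughly cancel. From this balance the forecaster guessed a figure for the barrier. The forecaster expected both bonds to silicon to be well stretched at the transition state, with Si9-O3 slightly the shorter of the two. The forecaster concluded that this near-symmetric bridging would make the transition state central.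

Now the calculated path. The saddle point on it has a single imaginary frequency of 279i cm-1, and the path runs in one stage.

The two bonds at silicon come next, and the breaking one is taken up to begin with. For this bond the optimised structures give Si9-N8 at 1.79 Å at the reactant end of the path and Si9-N8 at 2.03 Å at the transition state. The forecast of 2.10 Å for Si9-N8 came out 0.07 Å too long, which counts as a hit.

For the forming bond the calculation has Si9-O3 at 1.72 Å at the product end of the path and Si9-O3 at 1.94 Å at the transition state. The forecast of 1.98 Å for Si9-O3 came out 0.04 Å too long, which counts as a hit.

The height of the climb is the next matter. For the energies from here on, the level is M06-2X/def2-TZVP//B3LYP-D3(BJ)/def2-SVP in the gas phase and the energies are given in electronic energy, unless something else is named; a barrier is counted from the reactant at its lowest located minimum. On the geometries optimised at B3LYP-D3(BJ)/def2-SVP, the saddle point's and those of the minima on both sides, the barrier in electronic energy above the reactant at its lowest located minimum in the gas phase comes to 15.5 kcal/mol at B3LYP-D3(BJ)/def2-SVP, 14.5 kcal/mol at M06-2X/6-31G(d), 12.6 kcal/mol at PBE0-D3(BJ)/def2-TZVP, 15.1 kcal/mol at ωB97X-D/def2-SVP and 14.7 kcal/mol at M06-2X/def2-TZVP. The blind forecast of 24.0 kcal/mol for the barrier in electronic energy above the reactant at its lowest located minimum at M06-2X/def2-TZVP//B3LYP-D3(BJ)/def2-SVP in the gas phase came out 9.3 kcal/mol too high.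

The overall balance of the step is a reaction energy in electronic energy between the separate, relaxed molecules of the two sides at M06-2X/def2-TZVP//B3LYP-D3(BJ)/def2-SVP in the gas phase that comes to 4.3 kcal/mol.

What remains is the look of the saddle point itself, and for that the electrons have to be counted. Here the bond orders are of Wiberg's kind, in the IAO basis and the charges are IAO charges, at B3LYP-D3(BJ)/def2-SVP. The two bonds to silicon show Si9-O3 with a bond order of 0.45 at the transition state and Si9-N8 with a bond order of 0.47. The carbon centre between nitrogen and oxygen shows N8-C4 with a bond order of 1.56 and C4-O3 with a bond order of 1.28.

The charges can be read atom by atom along the same stretch of path. On N8 the calculation places a charge of -0.43 e on N8 at the reactant end of the path and a charge of -0.34 e on N8 at the transition state. O3 carries a charge of -0.48 e on O3 at the reactant end of the path and a charge of -0.54 e on O3 at the transition state. The migrating atom Si9 carries a charge of 0.75 e on Si9 at the reactant end of the path and a charge of 0.78 e on Si9 at the transition state.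

How far have the two bonds at silicon come? Si9-O3 has made 59% of its change in bond order, and Si9-N8 has made 46% of its change in bond order. In the motion across the saddle point, of the stretching of the two forming and breaking bonds in the imaginary mode, Si9-O3 makes up 55%. The two forming and breaking bonds have made 52% of their change in bond order on average at the transition state, with a synchronicity of 0.88 at the transition state. The blind forecast that the transition state would be central holds: this is a central transition state.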